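What does exchanging the 2-chlorophenyl group of `O=C1C=C(c2ccccc2Cl)OC1=O` for the difluoromethyl group of `O=C1C=C(C(F)F)OC1=O` do to the barrier of the fragmentation drawn as `Clc1ccccc1[C:5]1=[CH:2][C:3](=[O:10])[C:1](=[O:8])[O:7]1>>Clc1ccccc1[C:5]([CH:2]=[C:3]=[O:10])=[O:7].[C-:1]#[O+:8]`?

Both reactants have a ring of five atoms: O7, C1, C3, C2 and C5. C1 carries O8 and C3 carries O10, two neighbouring carbonyl groups, and C5 is joined to C2 by the ring double bond. The varied group sits on C5. Two bonds break, O7-C1 and C1-C3, and C5 is an end of neither. C5 is bonded to O7, so the group stands one position removed from the bonds that break. C1 leaves with O8 as carbon monoxide, and C1-O8 rises to a triple bond. What remains is an open chain: O7-C5 rises to a double bond, C2-C5 drops to a single bond, and C3-C2 rises to a double bond. The products are `O=C=CC(=O)c1ccccc1Cl` in the 2-chlorophenyl member and `O=C=CC(=O)C(F)F` in the difluoromethyl member, each with carbon monoxide.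

The forecaster pictured a flow of density from O7 toward C5 in the transition state. It reasoned that the aryl ring would conjugate with the developing system along O7, C5, C2, C3 and O10 and would spread its charge. The forecaster argued that the difluoromethyl group would offer no such conjugation and would pull density from C5 at the moment O7 pushed it there. It expected this group to destabilize the polarized transition structure more than the neutral ring. The forecaster expected the 2-chlorophenyl member to have the lower barrier. It guessed the size of the gap from the position of the group on C5.

Unless something else is named, an energy here is an electronic energy at ωB97M-V/def2-TZVP on geometries from B3LYP-D3(BJ)/def2-SVP in the gas phase, and a barrier is counted from the reactant at its lowest located minimum. On the order of the two members, the blind forecast that the 2-chlorophenyl member would have the lower barrier does not hold: the barrier in electronic energy above the reactant at its lowest located minimum at ωB97M-V/def2-TZVP//B3LYP-D3(BJ)/def2-SVP in the gas phase for the difluoromethyl member, 24.6 kcal/mol, is lower than that for the 2-chlorophenyl member, 28.3 kcal/mol. The blind forecast of 2.5 kcal/mol for the gap by which the 2-chlorophenyl member would lie below the other, both barriers taken in electronic energy above the reactant at its lowest located minimum at ωB97M-V/def2-TZVP//B3LYP-D3(BJ)/def2-SVP in the gas phase, came out 6.2 kcal/mol too large. From one member to the other, the barrier in electronic energy above the reactant at its lowest located minimum at ωB97M-V/def2-TZVP//B3LYP-D3(BJ)/def2-SVP in the gas phase of the 2-chlorophenyl member lies 3.7 kcal/mol above that of the difluoromethyl member.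

Next come the two transition states, one bond at a time. By bond order is meant the Wiberg bond order in the IAO basis, at B3LYP-D3(BJ)/def2-SVP. The transition state is late in both members. The group on C5 stands beside O7, and the bond to ask about is O7-C1, then C1-C3. O7-C1 is further along than C1-C3 at the transition state of the 2-chlorophenyl member, and at the transition state of the difluoromethyl member, C1-C3 is less advanced than O7-C1. Set side by side, the two members are about the same in the mean share of their change in bond order that the two breaking bonds have made, the share of its change in bond order that O7-C1 has made, the share of its change in bond order that C1-C3 has made and the synchronicity, all at the transition state.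

Where each fragmentation ends comes next, and there the reaction energy in electronic energy between the separate, relaxed molecules of the two sides at ωB97M-V/def2-TZVP//B3LYP-D3(BJ)/def2-SVP in the gas phase for the 2-chlorophenyl member, 14.0 kcal/mol, is higher than that for the difluoromethyl member, 9.9 kcal/mol. Finally, on the method that supplied the geometries, the barrier in electronic energy above the reactant at its lowest located minimum at B3LYP-D3(BJ)/def2-SVP in the gas phase for the 2-chlorophenyl member, 29.3 kcal/mol, is higher than that for the difluoromethyl member, 23.9 kcal/mol.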